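Start by reading the step as you see it drawn: `N#CC[N:6]=[N+:5]=[N-:2].CN(C)[CH:3]=[CH2:7]>>CN(C)[C@H:3]1[N:2]=[N:5][N:6](CC#N)[CH2:7]1`. As drawn, from left to right, this step is a 1,3-dipolar cycloaddition of an azide to an alkene. Which bonds have to be made, and which broken? You make two new bonds, N6-C7 and N2-C3, and no bond breaks outright. What gives way instead? N6-N5 drops to a single bond, and C7-C3 drops to a single bond. Now the molecules. On the left you have an organic azide, a chain of three nitrogens: N6 carries a methylene group, N5 in the middle bears a formal plus charge, and N2 at the end bears a formal minus charge. That methylene group carries a cyano group. The partner is an alkene: C3 bears a dimethylamino group and one hydrogen, and C7 is a methylene end. What do you find on the right? One neutral molecule with a five-membered ring of three nitrogens and two carbons, and a double bond between N2 and N5. N6 has three single bonds, to N5, to C7 and to the methylene group of the cyano arm. C3 is a stereocentre, drawn with one configuration.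

Reaction energies are differences between the separate, relaxed molecules of the two sides; both levels are run on one set of geometries, from B3LYP-D3(BJ)/def2-SVP; electronic energies in the gas phase are used throughout. At B3LYP-D3(BJ)/def2-SVP this step's reaction energy is -27.4 kcal/mol; at ωB97M-V/def2-TZVP it is -31.0 kcal/mol: the reaction energy shifts by -3.6 kcal/mol. In this class, with 636 steps counted, the shift has a median of -2.8 kcal/mol, eight of ten from -3.9 kcal/mol to -1.6 kcal/mol; this step is among those counted and lies inside that span. For a further step in this class, the reaction energy at ωB97M-V/def2-TZVP is estimated as the one at B3LYP-D3(BJ)/def2-SVP less 2.8 kcal/mol; 1.2 kcal/mol is the margin (how far that span reaches from its median); the margin tells how well the one level can stand in for the other in this class, not how accurate either is. For this step the rule yields -27.4 kcal/mol less 2.8 kcal/mol, that is -30.2 kcal/mol, where ωB97M-V/def2-TZVP gives -31.0 kcal/mol, a gap of 0.8 kcal/mol, inside the margin.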